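Start with what sits on the reacting atoms. In `CS[c:2]1[cH:9][cH:3][cH:4]o1` the methylthio group stands on C2, C4 carries only hydrogen, and the ring oxygen joins C2 to C4. In `CC(=O)OC[CH:5]=[O:1]` the aldehyde carbon C5 carries the acetoxymethyl group and is double-bonded to O1. The step as drawn is `CS[c:2]1o[cH:4][cH:3][cH:9]1.CC(=O)OC[CH:5]=[O:1]>>CS[C@:2]12O[C@H:4]([CH:3]=[CH:9]1)[O:1][C@@H:5]2COC(C)=O`. As drawn, from left to right, this step is a hetero-Diels-Alder reaction of a diene with a heterodienophile. Which bonds change? C2-C5 forms and C4-O1 forms; C5-O1 drops to a single bond, C2-C9 and C3-C4 drop to single bonds, and C9-C3 rises to a double bond. The transition state is endo, and its reacting atoms form a ring of six atoms.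

What would you predict from the drawing alone? The forecaster reasoned that an aldehyde would be a poor dienophile. It reasoned that the five-membered ring would have to give up its stabilisation. It expected a barrier above that of a carbon dienophile. The forecaster reasoned that two new single bonds in place of two pi bonds would be a gain. It reasoned that the lost ring stabilisation, the oxygen-bridged bicycle and the strong carbonyl pi bond would eat into that gain. It expected the adduct to lie below the separated molecules.

For the energies from here on, here the level is ωB97M-V/def2-TZVP//B3LYP-D3(BJ)/def2-SVP in the gas phase, energies are told in electronic energy and a barrier is measured from the separated molecules, save where something else is named. How high is the climb? The calculation finds a 20.9 kcal/mol barrier at ωB97M-V/def2-TZVP//B3LYP-D3(BJ)/def2-SVP in the gas phase, in electronic energy, above the separated molecules. As to that climb, the blind forecast of 27.0 kcal/mol for the barrier in electronic energy above the separated molecules at ωB97M-V/def2-TZVP//B3LYP-D3(BJ)/def2-SVP in the gas phase came out 6.1 kcal/mol too high.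

Now change the kind of energy. With zero-point energy you read a 23.0 kcal/mol barrier at ωB97M-V/def2-TZVP//B3LYP-D3(BJ)/def2-SVP in the gas phase, in electronic energy with zero-point energy, above the separated molecules. Enthalpy comes next, with a 22.0 kcal/mol barrier at ωB97M-V/def2-TZVP//B3LYP-D3(BJ)/def2-SVP in the gas phase, in enthalpy, above the separated molecules. In free energy you meet a 38.1 kcal/mol barrier at ωB97M-V/def2-TZVP//B3LYP-D3(BJ)/def2-SVP in the gas phase, in free energy (harmonic, 1 atm), above the separated molecules. Treat the low modes after Grimme and you have a 38.0 kcal/mol barrier at ωB97M-V/def2-TZVP//B3LYP-D3(BJ)/def2-SVP in the gas phase, in free energy (low modes after Grimme, 1 atm), above the separated molecules. What is a standard state? A standard state is the reference concentration at which each dissolved molecule's free energy is counted, a fixed molarity in place of a fixed gas pressure. On that footing the harmonic treatment gives a 36.2 kcal/mol barrier at ωB97M-V/def2-TZVP//B3LYP-D3(BJ)/def2-SVP in the gas phase, in free energy (harmonic, 1 M), above the separated molecules, and the low-mode treatment gives a 36.1 kcal/mol barrier at ωB97M-V/def2-TZVP//B3LYP-D3(BJ)/def2-SVP in the gas phase, in free energy (low modes after Grimme, 1 M), above the separated molecules.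

Now keep the geometries and change the level. The barrier in electronic energy above the separated molecules in the gas phase, always with the saddle point and the minima on both sides as optimised at B3LYP-D3(BJ)/def2-SVP, comes to 17.9 kcal/mol at B3LYP-D3(BJ)/def2-SVP, 17.5 kcal/mol at B3LYP-D3(BJ)/6-31G(d), 21.7 kcal/mol at M06-2X/def2-TZVP and 20.9 kcal/mol at ωB97M-V/def2-TZVP. Take each against the geometry's own level. In electronic energy in the gas phase, the change from B3LYP-D3(BJ)/def2-SVP to M06-2X/def2-TZVP//B3LYP-D3(BJ)/def2-SVP raises the barrier, counted from the separated molecules, by 3.8 kcal/mol. In electronic energy in the gas phase, the change from B3LYP-D3(BJ)/def2-SVP to B3LYP-D3(BJ)/6-31G(d)//B3LYP-D3(BJ)/def2-SVP moves the barrier, counted from the separated molecules, by 0.4 kcal/mol: the two values count as about the same.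

Where does the step lead? The calculation reports a reaction energy of 10.9 kcal/mol at B3LYP-D3(BJ)/def2-SVP in the gas phase, in electronic energy, between the minima at the two ends of the path. You also find a reaction energy of 5.0 kcal/mol at ωB97M-V/def2-TZVP//B3LYP-D3(BJ)/def2-SVP in the gas phase, in electronic energy, between the minima at the two ends of the path. The step closes with a reaction energy of -1.4 kcal/mol at ωB97M-V/def2-TZVP//B3LYP-D3(BJ)/def2-SVP in the gas phase, in electronic energy, between the separate, relaxed molecules of the two sides. The blind forecast of -7.0 kcal/mol for the reaction energy in electronic energy between the separate, relaxed molecules of the two sides at ωB97M-V/def2-TZVP//B3LYP-D3(BJ)/def2-SVP in the gas phase came out 5.6 kcal/mol too low.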